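I start with the ring of atoms in which the bonds change, and I read it off the reaction as drawn: `COC[N:8]=[N+:3]=[N-:7].COB(OC)/[CH:1]=[CH:5]/C>>COC[N:8]1[N:3]=[N:7][C@@H:1](B(OC)OC)[C@@H:5]1C`. At the saddle point the reacting atoms N8, N3, N7, C1 and C5 form a ring of five atoms. As drawn, from left to right, this step is a 1,3-dipolar cycloaddition of an azide to an alkene.

Now I go through the atoms one by one. N8 carries the methoxymethyl group and stands at one end of the azide. N7 stands at the other end, and N3 stands between them. C1 carries the boron with its two methoxy groups. C5 carries the methyl group. C1 and C5 are the two alkene carbons, joined by a double bond. Two bonds form: N8-C5 and N7-C1. I check the drawn product next. C5-C1 drops to a single bond, and N8-N3 drops to a single bond. I am done with the structures.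

Now the open questions. How far does the barrier differ from one level to another? How far does the reaction energy differ? I fix my ground before I answer. The saddle point and the minima on both sides were optimised at B3LYP-D3(BJ)/def2-SVP. Every other level is a single point on those geometries. Unless something else is named, an energy here is an electronic energy at B3LYP-D3(BJ)/def2-SVP in the gas phase and a barrier is counted from the separated molecules.

I take the shifts before any barrier. I begin with the basis set and keep the functional. In electronic energy in the gas phase, the change from B3LYP-D3(BJ)/def2-SVP to B3LYP-D3(BJ)/def2-TZVP//B3LYP-D3(BJ)/def2-SVP raises the barrier, counted from the separated molecules, by 5.4 kcal/mol. Now I keep the basis set and change the functional. In electronic energy in the gas phase, the change from B3LYP-D3(BJ)/def2-SVP to PBE0-D3(BJ)/def2-SVP//B3LYP-D3(BJ)/def2-SVP moves the barrier, counted from the separated molecules, by 0.0 kcal/mol: the two values count as about the same. I change it once again, on the same basis set. In electronic energy in the gas phase, the change from B3LYP-D3(BJ)/def2-SVP to ωB97X-D/def2-SVP//B3LYP-D3(BJ)/def2-SVP raises the barrier, counted from the separated molecules, by 3.9 kcal/mol.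

Now I write down the barriers themselves, in the same order of levels, starting from the geometry's own level. With the saddle point and the minima on both sides kept as optimised at B3LYP-D3(BJ)/def2-SVP, the barrier in electronic energy above the separated molecules in the gas phase comes to 7.9 kcal/mol at B3LYP-D3(BJ)/def2-SVP, 13.3 kcal/mol at B3LYP-D3(BJ)/def2-TZVP, 7.9 kcal/mol at PBE0-D3(BJ)/def2-SVP and 11.8 kcal/mol at ωB97X-D/def2-SVP.

Now the reaction energies, level by level. I start at the geometry's own level, where the calculation gives a reaction energy that comes to -29.6 kcal/mol in electronic energy between the separate, relaxed molecules of the two sides at B3LYP-D3(BJ)/def2-SVP in the gas phase. Next I note a reaction energy that comes to -21.3 kcal/mol in electronic energy between the separate, relaxed molecules of the two sides at B3LYP-D3(BJ)/def2-TZVP//B3LYP-D3(BJ)/def2-SVP in the gas phase. To that I add a reaction energy that comes to -37.1 kcal/mol in electronic energy between the separate, relaxed molecules of the two sides at PBE0-D3(BJ)/def2-SVP//B3LYP-D3(BJ)/def2-SVP in the gas phase. I close the list with a reaction energy that comes to -36.7 kcal/mol in electronic energy between the separate, relaxed molecules of the two sides at ωB97X-D/def2-SVP//B3LYP-D3(BJ)/def2-SVP in the gas phase. Outside that comparison, ωB97M-V/def2-TZVP, which benchmarks usually find more accurate, gives this step a barrier of 14.9 kcal/mol and a reaction energy of -31.2 kcal/mol on the same geometries.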